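Which number is "the barrier" of this step, when one saddle point seems to carry so many?

Let us begin with the drawing: `COC(=O)[N:4]=[N+:3]=[N-:8].C[Si](C)(C)O[CH:2]=[CH2:7]>>COC(=O)[N:4]1[N:3]=[N:8][CH2:7][C@@H:2]1O[Si](C)(C)C`. N4 carries the ester group and is joined to N3, which leads on to the end nitrogen N8. On the alkene, C2 carries the trimethylsilyloxy group, and C7 is a bare methylene end. N4-C2 and N8-C7 form, while C2-C7 and N3-N4 each drop to a single bond. The drawn product holds a ring of five atoms. The step drawn here, read from left to right, is a 1,3-dipolar cycloaddition of an azide to an alkene.

From these structures alone, what might one foresee? The forecaster reasoned that the ester group would lower the frontier orbitals of the azide. It reasoned that the silyloxy group would raise the occupied orbital of the alkene. The forecaster concluded that this pairing should lower the barrier. It pictured positive charge building on C2 and the oxygen lone pair stabilising that charge. For the reaction energy the forecaster reasoned that two pi bonds would give way to two new single bonds. It expected the silyloxy group on the new ring carbon to add stabilisation. The forecaster concluded that the product should lie clearly below the reactants.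

Now we need a convention for what follows: unless the sentence names something else, read every energy as electronic energy at ωB97M-V/def2-TZVP on geometries from B3LYP-D3(BJ)/def2-SVP in the gas phase and every barrier as measured from the separated molecules. On that footing the calculation finds a 15.2 kcal/mol barrier at ωB97M-V/def2-TZVP//B3LYP-D3(BJ)/def2-SVP in the gas phase, in electronic energy, above the separated molecules. The blind forecast of 17.0 kcal/mol for the barrier in electronic energy above the separated molecules at ωB97M-V/def2-TZVP//B3LYP-D3(BJ)/def2-SVP in the gas phase lies 1.8 kcal/mol over the calculated value and counts as a hit.

That is the bare electronic value, so let us walk through the other kinds of energy. Zero-point energy is the vibrational energy that a molecule keeps even at absolute zero. Including it gives a 16.6 kcal/mol barrier at ωB97M-V/def2-TZVP//B3LYP-D3(BJ)/def2-SVP in the gas phase, in electronic energy with zero-point energy, above the separated molecules. Enthalpy brings a 15.8 kcal/mol barrier at ωB97M-V/def2-TZVP//B3LYP-D3(BJ)/def2-SVP in the gas phase, in enthalpy, above the separated molecules. Free energy is the next kind, and here the saddle point stands at a 30.6 kcal/mol barrier at ωB97M-V/def2-TZVP//B3LYP-D3(BJ)/def2-SVP in the gas phase, in free energy (harmonic, 1 atm), above the separated molecules. With the low modes treated after Grimme and the standard state changed, we arrive at a 29.2 kcal/mol barrier at ωB97M-V/def2-TZVP//B3LYP-D3(BJ)/def2-SVP in the gas phase, in free energy (low modes after Grimme, 1 M), above the separated molecules.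

Next, keep the structures and change the method. One set of structures, the saddle point and the minima on both sides as optimised at B3LYP-D3(BJ)/def2-SVP, gives a barrier in electronic energy above the separated molecules in the gas phase of 5.8 kcal/mol at B3LYP-D3(BJ)/def2-SVP, 11.1 kcal/mol at B3LYP-D3(BJ)/def2-TZVP, 10.9 kcal/mol at M06-2X/6-31G(d), 12.7 kcal/mol at ωB97X-D/6-311+G(d,p) and 15.2 kcal/mol at ωB97M-V/def2-TZVP.

Continuum solvent comes last. With toluene, the barrier, counted from the separated molecules, rises by 1.1 kcal/mol on the way from the gas phase into a conductor-like polarizable continuum model of toluene, at B3LYP-D3(BJ)/def2-SVP, in electronic energy. With acetonitrile, the barrier, counted from the separated molecules, rises by 1.8 kcal/mol on the way from the gas phase into a conductor-like polarizable continuum model of acetonitrile, at B3LYP-D3(BJ)/def2-SVP, in electronic energy.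

Finally, where does the step lead? The path ends with a -30.8 kcal/mol reaction energy at ωB97M-V/def2-TZVP//B3LYP-D3(BJ)/def2-SVP in the gas phase, in electronic energy, between the minima at the two ends of the path. The blind forecast of -33.0 kcal/mol for the reaction energy in electronic energy between the separate, relaxed molecules of the two sides at ωB97M-V/def2-TZVP//B3LYP-D3(BJ)/def2-SVP in the gas phase lies 2.1 kcal/mol over the calculated value.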